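`C[C:2]([O:5][C@H:9](c1ccco1)[CH:8]=[CH2:7])=[CH2:4]`

What does exchanging one group on C9 do to a six-atom shift in which C9 is itself a reacting atom? The 2-furyl member runs as `C[C:2]([O:5][C@H:9](c1ccco1)[CH:8]=[CH2:7])=[CH2:4]>>C[C:2](=[O:5])[CH2:4][CH2:7]/[CH:8]=[CH:9]/c1ccco1`, and the trifluoromethoxy member runs as `C[C:2]([O:5][C@H:9](OC(F)(F)F)[CH:8]=[CH2:7])=[CH2:4]>>C[C:2](=[O:5])[CH2:4][CH2:7]/[CH:8]=[CH:9]/OC(F)(F)F`. In both drawings C2 carries a methyl group and a double bond to C4, O5 links C2 to C9, and C9 carries the arm in which C8 is double-bonded to C7. In the 2-furyl member C9 holds a carbon of the furan ring; in the trifluoromethoxy member it holds an oxygen. In both, C4-C7 forms and O5-C9 breaks, while C2-O5 and C9-C8 each rise to a double bond, and C4-C2 and C8-C7 each drop to a single bond. The reacting atoms form a ring of six atoms, a chair at the transition state of each member. The change thus sits directly on an atom that loses a bond.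

How high is the barrier with each group? Does the group touch only O5-C9, the bond at its own atom, or also C4-C7, which involves neither C9 nor O5?

The energies come next. What follows is electronic energy at ωB97M-V/def2-TZVP on geometries from B3LYP-D3(BJ)/def2-SVP in the gas phase wherever nothing else is named, with each barrier counted from the reactant at its lowest located minimum. For the step itself, going from the 2-furyl member to the trifluoromethoxy member raises the barrier in electronic energy above the reactant at its lowest located minimum at ωB97M-V/def2-TZVP//B3LYP-D3(BJ)/def2-SVP in the gas phase by 5.8 kcal/mol, from 28.6 kcal/mol to 34.4 kcal/mol. A second reading of the same pair comes from the method of the geometries: the barrier in electronic energy above the reactant at its lowest located minimum at B3LYP-D3(BJ)/def2-SVP in the gas phase for the 2-furyl member, 21.2 kcal/mol, is lower than that for the trifluoromethoxy member, 29.4 kcal/mol.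

Now the two transition states, bond by bond. Bond orders are Wiberg bond orders in the IAO basis and charges are IAO charges, at B3LYP-D3(BJ)/def2-SVP. The varied group stands on C9. The bond to ask about next is O5-C9, and in the calculation O5-C9 at the transition state of the trifluoromethoxy member, 1.89 Å, is shorter than that bond at the transition state of the 2-furyl member, 1.95 Å. At the opposite side of the ring, for the new bond, C4-C7 at the transition state of the 2-furyl member, 2.55 Å, is longer than that bond at the transition state of the trifluoromethoxy member, 2.37 Å.

Which of the two bonds has come further within each member? At the transition state of the 2-furyl member, O5-C9 is further along than C4-C7, and O5-C9 is further along than C4-C7 at the transition state of the trifluoromethoxy member. Along the whole step, the transition state of the 2-furyl member is early, and the transition state of the trifluoromethoxy member is central.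

What charge sits on C9, the atom that carries the group? In the optimised structures, the charge on C9 at the transition state of the trifluoromethoxy member, 0.19 e, is more positive than that at the transition state of the 2-furyl member, 0.00 e. Elsewhere in the ring, the two members are about the same in the charge on C4, the charge on O5 and the charge on C7, all at the transition state.

Where does each step end? At the far side of the step, the reaction energy in electronic energy between the separate, relaxed molecules of the two sides at ωB97M-V/def2-TZVP//B3LYP-D3(BJ)/def2-SVP in the gas phase for the trifluoromethoxy member, -16.5 kcal/mol, is higher than that for the 2-furyl member, -25.0 kcal/mol.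

And the C4-C7 distance at the transition state, how does it sit beside the barrier?

In this pair the lower barrier in electronic energy above the reactant at its lowest located minimum at ωB97M-V/def2-TZVP//B3LYP-D3(BJ)/def2-SVP in the gas phase goes with the longer C4-C7 distance at the transition state.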